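What does the barrier of this step come to in two kinds of calculation, and what do I allow for on a next step like it? Good question, and we begin with the drawing, `[H]/N=[CH:7]\C.[H]/N=[C:4](/C)[OH:5]>>[H]/N=[C:4](C)\[C:7](C)=N\[H].[OH2:5]`: C7 and C4 each carry a methyl group and a double bond to a nitrogen that bears one hydrogen, C7 also carries H7, and C4 also carries the hydroxyl oxygen O5. Sorted by what happens to the bonds, this step stands with steps that start from two molecules, from a public data set, recomputed alike, in which likewise a carbon-carbon bond forms, a hydrogen-oxygen bond forms, a carbon-hydrogen bond breaks and a carbon-oxygen bond breaks. Of a structure only the changing bonds, and which of them have an atom in common, decide on membership; 10 non-hydrogen atoms is the largest member's size. Now take the two molecules in turn. The first, `[H]/N=[CH:7]\C`, is an imine, and H7 is the hydrogen on its imine carbon. The second, `[H]/N=[C:4](/C)[OH:5]`, is an imidic acid, with its hydroxyl group on the imine carbon C4. Four bonds change between the named atoms: C7-H7 breaks and C4-O5 breaks; C4-C7 forms and O5-H7 forms. At the saddle point C4, C7, H7 and O5 make up a ring of four atoms. The new molecule `[H]/N=[C:4](C)\[C:7](C)=N\[H]` has C4 and C7 joined to each other, and each of these carbons now bears a methyl group and its double bond to nitrogen and nothing else. O5, with its own hydrogen and the former H7, leaves as water, `O`. Both barriers are electronic energies in the gas phase, counted from the separated molecules, on geometries from B3LYP-D3(BJ)/def2-SVP. Between B3LYP-D3(BJ)/def2-SVP and ωB97M-V/def2-TZVP this step's barrier moves by +6.9 kcal/mol: from 73.5 kcal/mol to 80.4 kcal/mol. Eight of ten of the 72 steps of its class computed alike show a move between +4.5 kcal/mol and +8.4 kcal/mol, with a median of +6.3 kcal/mol: this step lies inside that span. What carries over to a next step computed alike is the barrier at B3LYP-D3(BJ)/def2-SVP plus the class's median, with an allowance of 2.1 kcal/mol, as an estimate of the barrier at ωB97M-V/def2-TZVP: of the steps counted, eight of ten or more bear that out. This step's own two misses: 6.9 kcal/mol with nothing added, 0.6 kcal/mol with the median added (79.8 kcal/mol against 80.4 kcal/mol); the second is within the allowance. This step is itself among the 72 steps counted.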